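I start with the bonds in `C=CC[N:1]=[N+:5]=[N-:8].COC[C:9]#[CH:7]>>C=CC[n:1]1[n:5][n:8][c:9](COC)[cH:7]1`: N1-C7 and N8-C9 have to be made, and none has to break. Now I read the left side. N1 carries the allyl group. N8 is the end nitrogen of the azide, and N5 stands between N1 and N8. In the drawing N5 has the formal plus charge and N8 the formal minus charge. On the alkyne, C9 carries the methoxymethyl group and C7 carries the hydrogen. Two new bonds link N1, N5, N8, C9 and C7, so a five-membered ring closes. The allyl double bond is drawn the same on both sides.

The step drawn here, read from left to right, is a 1,3-dipolar cycloaddition of an azide to an alkyne.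

I fix the ground next. The saddle point and the minima on both sides were optimised at B3LYP-D3(BJ)/def2-SVP in the gas phase. Every other level is a single point on those geometries. So I have one question for each level. What does it do to the barrier, in which direction, and by how much? I also want to know what the reaction energy comes to at each one.

Unless something else is named, an energy here is an electronic energy at B3LYP-D3(BJ)/def2-SVP in the gas phase and a barrier is counted from the separated molecules.

I begin with the dispersion term. In the calculation, at B3LYP-D3(BJ)/def2-SVP, in electronic energy, the D3(BJ) dispersion term lowers the barrier, counted from the separated molecules, by 6.1 kcal/mol. Now I take B3LYP/6-31G(d). Here the computed result is plain: set against B3LYP-D3(BJ)/def2-SVP, B3LYP/6-31G(d)//B3LYP-D3(BJ)/def2-SVP raises the barrier, counted from the separated molecules, by 5.4 kcal/mol; both barriers are in electronic energy in the gas phase. I stay with the same functional name and take the triple-zeta level, B3LYP-D3(BJ)/def2-TZVP. For this one, set against B3LYP-D3(BJ)/def2-SVP, B3LYP-D3(BJ)/def2-TZVP//B3LYP-D3(BJ)/def2-SVP raises the barrier, counted from the separated molecules, by 4.2 kcal/mol; both barriers are in electronic energy in the gas phase. One other functional remains, PBE0-D3(BJ)/def2-SVP. The calculation says this: set against B3LYP-D3(BJ)/def2-SVP, PBE0-D3(BJ)/def2-SVP//B3LYP-D3(BJ)/def2-SVP moves the barrier, counted from the separated molecules, by 0.4 kcal/mol: the two values count as about the same; both barriers are in electronic energy in the gas phase.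

Those are the shifts. Now I write down the barriers themselves, in the same order, with the home value at the head. The step has a barrier of 12.0 kcal/mol at B3LYP-D3(BJ)/def2-SVP in the gas phase, in electronic energy, above the separated molecules. Beside it stands a barrier of 18.1 kcal/mol at B3LYP/def2-SVP//B3LYP-D3(BJ)/def2-SVP in the gas phase, in electronic energy, above the separated molecules. Then comes a barrier of 17.4 kcal/mol at B3LYP/6-31G(d)//B3LYP-D3(BJ)/def2-SVP in the gas phase, in electronic energy, above the separated molecules. Next I note a barrier of 16.2 kcal/mol at B3LYP-D3(BJ)/def2-TZVP//B3LYP-D3(BJ)/def2-SVP in the gas phase, in electronic energy, above the separated molecules. The list closes with a barrier of 11.6 kcal/mol at PBE0-D3(BJ)/def2-SVP//B3LYP-D3(BJ)/def2-SVP in the gas phase, in electronic energy, above the separated molecules.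

Now I turn to the other end of the path, the ring with its allyl group on N1 and its methoxymethyl group on C9. The same levels apply, in the same order. The computed step has a reaction energy of -76.9 kcal/mol at B3LYP-D3(BJ)/def2-SVP in the gas phase, in electronic energy, between the separate, relaxed molecules of the two sides. Beside it stands a reaction energy of -70.6 kcal/mol at B3LYP/def2-SVP//B3LYP-D3(BJ)/def2-SVP in the gas phase, in electronic energy, between the separate, relaxed molecules of the two sides. Then comes a reaction energy of -71.4 kcal/mol at B3LYP/6-31G(d)//B3LYP-D3(BJ)/def2-SVP in the gas phase, in electronic energy, between the separate, relaxed molecules of the two sides. Next I note a reaction energy of -68.4 kcal/mol at B3LYP-D3(BJ)/def2-TZVP//B3LYP-D3(BJ)/def2-SVP in the gas phase, in electronic energy, between the separate, relaxed molecules of the two sides. I close with a reaction energy of -86.5 kcal/mol at PBE0-D3(BJ)/def2-SVP//B3LYP-D3(BJ)/def2-SVP in the gas phase, in electronic energy, between the separate, relaxed molecules of the two sides.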